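`Clc1cc[n:7]cc1.C[CH:8](C)[S+:4](C)C`

Student: How does the ring nitrogen of this azine take a carbon away from sulfur, and how high is the barrier on the way?

Tutor: Two bonds change here: N7-C8 forms and C8-S4 breaks. Read them off the reaction as drawn: `Clc1cc[n:7]cc1.C[CH:8](C)[S+:4](C)C>>C[CH:8](C)[n+:7]1ccc(Cl)cc1.C[S:4]C`.

Take the left side. N7 is the nitrogen of a six-membered ring with five carbons, and it carries no formal charge. A chlorine stands on the ring carbon across from N7. S4 carries the positive formal charge and three carbon groups: two methyl groups and C8. C8 bears two methyl groups and one hydrogen.

Now the right side. N7 holds C8 and carries the positive formal charge, in a ring of the same size with the chlorine still in place. S4 keeps its two methyl groups and is neutral. C8 keeps its two methyl groups and its hydrogen. Both sides carry one positive charge overall.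

As drawn, from left to right, this step is a bimolecular transfer of an alkyl group from an onium salt to an azine.

Two conventions are needed from here on. What follows is electronic energy at B3LYP-D3(BJ)/ma-def2-SVP (with p functions on hydrogen) in a conductor-like polarizable continuum model of acetonitrile wherever nothing else is named, with each barrier counted from the complex of the two partners; the geometries were optimised in that medium too. By bond order is meant the Wiberg bond order in the IAO basis, by charge the IAO charge.

Take the distance between N7 and C8 and the one between C8 and S4. In the calculation, at 2% of the stretch of the path in which the bonds change the electronic energy at B3LYP-D3(BJ)/ma-def2-SVP (with p functions on hydrogen) in a conductor-like polarizable continuum model of acetonitrile is 10.3 kcal/mol above the complex of the two partners, with N7-C8 at 2.67 Å (bond order 0.03), C8-S4 at 2.03 Å (0.83).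

Where does the transition state lie on that stretch? The transition state lies at 46% of the stretch of the path in which the bonds change. Judged by how far the bond changes have come, the transition state is central.

And how high does it stand? The calculation gives a barrier in electronic energy above the complex of the two partners at B3LYP-D3(BJ)/ma-def2-SVP (with p functions on hydrogen) in a conductor-like polarizable continuum model of acetonitrile that comes to 21.9 kcal/mol. Beside it stands a barrier in electronic energy above the complex of the two partners at ωB97M-V/def2-TZVP//B3LYP-D3(BJ)/ma-def2-SVP (with p functions on hydrogen) in a conductor-like polarizable continuum model of acetonitrile that comes to 28.3 kcal/mol.

Which of the two bonds has come further at the transition state? C8-S4 is further along than N7-C8 at the transition state.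

Do C8-S4 and N7-C8 change together or one after the other? Along the path C8-S4 changes before N7-C8. Along the path the bonds change in one stage.

How far along the stretch does each bond reach the midpoint of its change? C8-S4 reaches half of its change at 39% of the stretch of the path in which the bonds change, and N7-C8 reaches half of its change at 62% of that stretch.

Now look again at N7 and at S4, on either side of C8. On the computed path, at 100% of the stretch of the path in which the bonds change the electronic energy at B3LYP-D3(BJ)/ma-def2-SVP (with p functions on hydrogen) in a conductor-like polarizable continuum model of acetonitrile is 1.1 kcal/mol above the complex of the two partners, with N7-C8 at 1.67 Å (bond order 0.82), C8-S4 at 3.09 Å (0.02). At 100% of that stretch the path is not yet at its end: the energy there lies 12.7 kcal/mol above the minimum at the product end of the path. The path as a whole has a -11.6 kcal/mol reaction energy in electronic energy between the minima at the two ends of the path at B3LYP-D3(BJ)/ma-def2-SVP (with p functions on hydrogen) in a conductor-like polarizable continuum model of acetonitrile.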